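`CC(C)/[CH:4]=[S+:8]/[O-:9].C1CC([CH:5]=[CH2:1])C1>>CC(C)[C@@H:4]1[S:8][O:9][C@H:5](C2CCC2)[CH2:1]1`

`CC(C)/[CH:4]=[S+:8]/[O-:9].Fc1ccccc1[CH:5]=[CH2:1]>>CC(C)[C@@H:4]1[S:8][O:9][C@H:5](c2ccccc2F)[CH2:1]1`

Each of the two reactions drawn here, read from left to right, is a 1,3-dipolar cycloaddition of a sulfine (a thiocarbonyl oxide) to an alkene.

The single change between the two structures is the group on C5: the cyclobutyl member carries a saturated four-membered carbon ring there, and the 2-fluorophenyl member carries a benzene ring with one fluorine on it. The sulfine is the same molecule in each reaction. Its C4 bears an isopropyl group and one hydrogen and is double-bonded to S8; S8, with a formal positive charge, is bonded to O9, with a formal negative charge. In the alkene partner, the terminal methylene carbon C1 is double-bonded to C5, and C5 bears one hydrogen and the varied group.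

Two bonds form in each reaction, C4-C1 and O9-C5. No bond is drawn as breaking: C4-S8 drops to a single bond, and C1-C5 drops to a single bond. The varied group is attached directly to C5, an atom that gains a bond. In the 2-fluorophenyl member, the fluorine stands on the ring carbon next to the one attached to C5.

Each product is a neutral, saturated five-membered ring whose atoms run C4, S8, O9, C5, C1. The isopropyl group stays on C4, the varied group stays on C5, and C1 is the methylene carbon between them. Both C4 and C5 are drawn as stereocentres with a defined configuration.

Both members' barriers are counted from the separated molecules; which barrier is the lower is said only for gaps over 1.0 kcal/mol; the numbers compared are electronic energies at B3LYP-D3(BJ)/def2-SVP; each structure is the one optimised in the gas phase, with the solvent model added by a single-point calculation.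

In the gas phase the calculation gives 6.7 kcal/mol for the cyclobutyl member and 3.8 kcal/mol for the 2-fluorophenyl member; the gap is 2.9 kcal/mol, and the lower barrier is the 2-fluorophenyl member's.

The cyclobutyl member's barrier stands at 7.5 kcal/mol and the 2-fluorophenyl member's at 4.1 kcal/mol in a conductor-like polarizable continuum model of toluene: the two lie 3.4 kcal/mol apart, and the 2-fluorophenyl member has the lower barrier.

Set against the gas phase, the conductor-like model of toluene moves the cyclobutyl member's barrier by +0.8 kcal/mol and the 2-fluorophenyl member's by +0.3 kcal/mol; taken as the 2-fluorophenyl member's barrier less the cyclobutyl member's, the gap is -2.9 kcal/mol in the gas phase and -3.4 kcal/mol in the conductor-like model of toluene, a move of 0.5 kcal/mol.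

Across 436 counted pairs of 356 reactions in this class, a single barrier moves by a median of 1.2 kcal/mol, the gap of a pair by a median of 0.3 kcal/mol, signs left aside; eight of ten gaps stay within 0.6 kcal/mol; where the gap is called in the gas phase, in 297 pairs, the order holds in the conductor-like model of toluene in 272, turns in none and is too close to call in 25; the count takes in this pair too.

Turning to a further pair of the class, take the gap in the gas phase as the estimate of the gap in the conductor-like model of toluene, usually to within 0.6 kcal/mol; the barriers themselves move at least twice as far: 1.2 kcal/mol in the median against 0.3 kcal/mol; these numbers leave aside how near the continuum model comes to the truth.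

Worked on this pair: a move of 0.5 kcal/mol, within the allowance of 0.6 kcal/mol; and the order stands: the lower barrier is the 2-fluorophenyl member's in the gas phase and in the conductor-like model of toluene.

How often such an estimate holds was counted on some computed cases of the class; for further cases it may hold less often.

The def2-SVP basis is too small for the bonds of oxidised sulfur. With the geometries unchanged, a better level, ωB97M-V/def2-TZVP, gives gas-phase barriers of 17.7 kcal/mol for the cyclobutyl member and 15.4 kcal/mol for the 2-fluorophenyl member.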